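`C[Se@@:4](=[O:6])[C:9](C)(C)[CH2:2]CC(F)F`

A: How far does the barrier of this step differ when I change the level of theory?

B: Let us take it slowly and begin with the structures. Selenium, Se4, carries a methyl group and the oxygen O6, drawn with a double bond. Its third substituent is C9, a carbon with two methyl groups. Next to C9 stands C2, a methylene carbon, and one of its hydrogens is H2. C2 also bears a second methylene, which ends in a carbon with two fluorine atoms. Here is the reaction as drawn: `C[Se@@:4](=[O:6])[C:9](C)(C)[CH2:2]CC(F)F>>C[Se:4][OH:6].C[C:9](C)=[CH:2]CC(F)F`. Reading the two sides, H2 leaves C2 and O6 takes it up, so H2-C2 breaks and H2-O6 forms. C9-Se4 breaks as well. C2-C9 rises to a double bond, and Se4-O6 drops to a single bond. The two products are `C[Se]O` and `CC(C)=CCC(F)F`.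

As drawn, from left to right, this step is a selenoxide syn elimination.

The saddle point and the minima on both sides were optimised at B3LYP-D3(BJ)/def2-SVP. Every other level is a single point on those geometries. Your question has three parts. What does each other level do to the barrier? How high is the barrier at each level? And what becomes of the reaction energy between the separate molecules?

Before any number, one convention: here the level is B3LYP-D3(BJ)/def2-SVP in the gas phase, energies are told in electronic energy and a barrier is measured from the reactant at its lowest located minimum, save where something else is named.

Start with the shifts, and with the term that separates the geometry's own level from plain B3LYP/def2-SVP: at B3LYP-D3(BJ)/def2-SVP, in electronic energy, the D3(BJ) dispersion term raises the barrier, counted from the reactant at its lowest located minimum, by 1.5 kcal/mol. Now take the other levels one after another, each counted against the geometry's own level. For M06-2X/6-31G(d), from B3LYP-D3(BJ)/def2-SVP to M06-2X/6-31G(d)//B3LYP-D3(BJ)/def2-SVP the barrier, counted from the reactant at its lowest located minimum, rises by 6.2 kcal/mol; both barriers are in electronic energy in the gas phase. For PBE0-D3(BJ)/def2-TZVP, from B3LYP-D3(BJ)/def2-SVP to PBE0-D3(BJ)/def2-TZVP//B3LYP-D3(BJ)/def2-SVP the barrier, counted from the reactant at its lowest located minimum, rises by 2.4 kcal/mol; both barriers are in electronic energy in the gas phase. Two levels remain. For ωB97M-V/def2-TZVP, from B3LYP-D3(BJ)/def2-SVP to ωB97M-V/def2-TZVP//B3LYP-D3(BJ)/def2-SVP the barrier, counted from the reactant at its lowest located minimum, rises by 6.6 kcal/mol; both barriers are in electronic energy in the gas phase. For ωB97X-D/def2-SVP, from B3LYP-D3(BJ)/def2-SVP to ωB97X-D/def2-SVP//B3LYP-D3(BJ)/def2-SVP the barrier, counted from the reactant at its lowest located minimum, rises by 4.8 kcal/mol; both barriers are in electronic energy in the gas phase.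

With the shifts in hand, what are the barriers themselves? In the same order of levels, on the geometries optimised at B3LYP-D3(BJ)/def2-SVP, the saddle point's and those of the minima on both sides, the barrier in electronic energy above the reactant at its lowest located minimum in the gas phase comes to 17.1 kcal/mol at B3LYP-D3(BJ)/def2-SVP, 15.6 kcal/mol at B3LYP/def2-SVP, 23.3 kcal/mol at M06-2X/6-31G(d), 19.5 kcal/mol at PBE0-D3(BJ)/def2-TZVP, 23.7 kcal/mol at ωB97M-V/def2-TZVP and 21.9 kcal/mol at ωB97X-D/def2-SVP.

Now the reaction energies, again in that order. The calculation arrives at a reaction energy that comes to 1.8 kcal/mol between the separate, relaxed molecules of the two sides, in electronic energy at B3LYP-D3(BJ)/def2-SVP in the gas phase. Beside it stands a reaction energy that comes to -8.6 kcal/mol between the separate, relaxed molecules of the two sides, in electronic energy at B3LYP/def2-SVP//B3LYP-D3(BJ)/def2-SVP in the gas phase. Next comes a reaction energy that comes to 0.6 kcal/mol between the separate, relaxed molecules of the two sides, in electronic energy at M06-2X/6-31G(d)//B3LYP-D3(BJ)/def2-SVP in the gas phase. The single points continue with a reaction energy that comes to 3.7 kcal/mol between the separate, relaxed molecules of the two sides, in electronic energy at PBE0-D3(BJ)/def2-TZVP//B3LYP-D3(BJ)/def2-SVP in the gas phase. Then there is a reaction energy that comes to -0.2 kcal/mol between the separate, relaxed molecules of the two sides, in electronic energy at ωB97M-V/def2-TZVP//B3LYP-D3(BJ)/def2-SVP in the gas phase. The row closes with a reaction energy that comes to 0.7 kcal/mol between the separate, relaxed molecules of the two sides, in electronic energy at ωB97X-D/def2-SVP//B3LYP-D3(BJ)/def2-SVP in the gas phase.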